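`C[CH:9]=[C:4]=O.COC(OC)[CH:7]=[O:3]>>COC(OC)[C@@H:7]1[C@H:9](C)[C:4](=O)[O:3]1`

`C[CH:9]=[C:4]=O.Fc1cc(F)cc([CH:7]=[O:3])c1>>C[C@H:9]1[C:4](=O)[O:3][C@H:7]1c1cc(F)cc(F)c1`

The two reactions drawn here belong to one class: read from left to right, each is a [2+2] cycloaddition of a ketene with a carbonyl compound to a beta-lactone.

In both reactions the ketene is the same molecule, methylketene: C9 carries a methyl group and one hydrogen, and it is double-bonded to C4, which is double-bonded in turn to an oxygen atom. The second molecule is an aldehyde in both reactions, with C7 carrying one hydrogen and double-bonded to O3. The same two bonds form in each reaction: C9-C7 joins the methyl-bearing ketene carbon to the aldehyde carbon, and C4-O3 joins the central ketene carbon to the aldehyde oxygen. As drawn, no bond breaks. C9-C4 drops to a single bond, and C7-O3 drops to a single bond. The one group that is changed stands on C7, an atom that forms a new bond, so it sits directly on a reacting atom. In the dimethoxymethyl member this group is a carbon bearing two methoxy groups and one hydrogen. In the 3,5-difluorophenyl member it is a benzene ring joined to C7 through one ring carbon, with a fluorine atom at each of the two positions meta to that carbon. Each product is a beta-lactone, a four-membered ring of three carbons and one oxygen. In this ring, C4 keeps its exocyclic carbonyl oxygen, C9 carries the methyl group, and C7 carries the changed group.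

Two barriers that lie 1.0 kcal/mol or less apart count as too close to call; every barrier below is computed at B3LYP-D3(BJ)/def2-SVP in the gas phase; each structure is optimised at B3LYP-D3(BJ)/def2-SVP, and the harmonic frequencies are computed on it at the same level; both members' barriers are counted from the separated molecules; to get the zero-point-corrected energy, the harmonic vibrations' zero-point energy is added to the electronic energy. The dimethoxymethyl member comes to a barrier of 19.4 kcal/mol in electronic energy, the 3,5-difluorophenyl member to one of 18.8 kcal/mol; the gap, 0.6 kcal/mol, is too close to call. For the dimethoxymethyl member the barrier in the zero-point-corrected energy is 21.0 kcal/mol, for the 3,5-difluorophenyl member it is 19.9 kcal/mol; between the two lies a gap of 1.1 kcal/mol, the 3,5-difluorophenyl member being the lower. The barriers move by +1.6 kcal/mol for the dimethoxymethyl member and by +1.1 kcal/mol for the 3,5-difluorophenyl member between electronic energy and the zero-point-corrected energy; with its sign, as the 3,5-difluorophenyl member's barrier less the dimethoxymethyl member's, the gap reads -0.6 kcal/mol and then -1.1 kcal/mol: a move of 0.5 kcal/mol. Taking the counted pairs of the class together, 461 pairs of 357 reactions, the sizes of the moves have these medians: 1.6 kcal/mol for a barrier, 0.1 kcal/mol for a gap; for eight of ten gaps the move is 0.3 kcal/mol or less; 338 of the pairs have a gap that is called in electronic energy: in the zero-point-corrected energy the order is kept in 333 of these, turned round in none and too close to call in 5; the count holds this pair too. Where a further pair of the class comes in, the gap in electronic energy carries over to the zero-point-corrected energy as it is, within 0.3 kcal/mol in eight cases of ten; against a gap's 0.1 kcal/mol, a barrier's own median move is 1.6 kcal/mol: twice as much or more; how true the harmonic treatment is lies outside these numbers. Worked on this pair: a move of 0.5 kcal/mol, beyond the 0.3 kcal/mol that eight of ten keep; too close to call in electronic energy, the pair's order is called in the zero-point-corrected energy: the 3,5-difluorophenyl member has the lower barrier.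

How often such an estimate holds was counted on some computed cases of the class; for further cases it may hold less often.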